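`O=[N+]([O-])c1ccc([CH:8]=[O+:9][BH3-:4])cc1`

A: Start with what is drawn. C8 carries one hydrogen and a benzene ring with a nitro group para to it. O9 is double-bonded to C8 and bears a formal plus charge. B4 sits on O9, bears a formal minus charge and carries three hydrogens, H4 among them.

B: Write out the step.

A: As drawn, it is `O=[N+]([O-])c1ccc([CH:8]=[O+:9][BH3-:4])cc1>>O=[N+]([O-])c1ccc([CH2:8][O:9][BH2:4])cc1`.

A: The step drawn here, read from left to right, is a hydride shift from boron to carbon in the Lewis adduct of a borane and a carbonyl compound.

B: Which bonds change?

A: H4-C8 forms, B4-H4 breaks, and C8-O9 drops to a single bond.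

B: What would one expect from the structures alone?

A: The forecaster reasoned that boron on O9 would draw charge from the carbonyl and leave C8 electrophilic. It reasoned that H4 would be hydridic and close to its target. It expected the para nitro group to make C8 more positive and to lower the barrier. The forecaster expected a low barrier. It expected a strongly exothermic step because a dative boron-oxygen link and a weak boron-hydrogen bond would give way to a strong boron-oxygen single bond and a normal carbon-hydrogen bond.

B: Then put numbers on it.

A: What follows is electronic energy at ωB97M-V/def2-TZVP on geometries from B3LYP-D3(BJ)/def2-SVP in the gas phase wherever nothing else is named, with each barrier counted from the reactant at its lowest located minimum. The calculation gives a 13.2 kcal/mol barrier in electronic energy above the reactant at its lowest located minimum at ωB97M-V/def2-TZVP//B3LYP-D3(BJ)/def2-SVP in the gas phase. The blind forecast of 5.0 kcal/mol for the barrier in electronic energy above the reactant at its lowest located minimum at ωB97M-V/def2-TZVP//B3LYP-D3(BJ)/def2-SVP in the gas phase lies 8.2 kcal/mol under the calculated value.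

B: What happens as we leave the bare electronic energy?

A: Adding the zero-point term brings a 12.3 kcal/mol barrier in electronic energy with zero-point energy above the reactant at its lowest located minimum at ωB97M-V/def2-TZVP//B3LYP-D3(BJ)/def2-SVP in the gas phase. The next kind of energy has a 12.0 kcal/mol barrier in enthalpy above the reactant at its lowest located minimum at ωB97M-V/def2-TZVP//B3LYP-D3(BJ)/def2-SVP in the gas phase.

B: And the free energy?

A: The free energy of activation is the difference in free energy between the saddle point and the reactant minimum, the quantity a rate depends on. Here the calculation arrives at a 12.6 kcal/mol barrier in free energy (harmonic, 1 atm) above the reactant at its lowest located minimum at ωB97M-V/def2-TZVP//B3LYP-D3(BJ)/def2-SVP in the gas phase.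

B: What about the low modes?

A: Their treatment yields a 12.6 kcal/mol barrier in free energy (low modes after Grimme, 1 atm) above the reactant at its lowest located minimum at ωB97M-V/def2-TZVP//B3LYP-D3(BJ)/def2-SVP in the gas phase.

B: And the standard state?

A: The other standard state brings a 12.6 kcal/mol barrier in free energy (harmonic, 1 M) above the reactant at its lowest located minimum at ωB97M-V/def2-TZVP//B3LYP-D3(BJ)/def2-SVP in the gas phase, and with both changes there is a 12.6 kcal/mol barrier in free energy (low modes after Grimme, 1 M) above the reactant at its lowest located minimum at ωB97M-V/def2-TZVP//B3LYP-D3(BJ)/def2-SVP in the gas phase.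

B: Now hold the geometries and change the method.

A: Keeping the structures of the saddle point and of the minima on both sides as B3LYP-D3(BJ)/def2-SVP gave them, the barrier in electronic energy above the reactant at its lowest located minimum in the gas phase is 15.3 kcal/mol at B3LYP-D3(BJ)/def2-SVP, 14.8 kcal/mol at B3LYP-D3(BJ)/6-31G(d), 12.8 kcal/mol at PBE0-D3(BJ)/def2-TZVP, 13.5 kcal/mol at ωB97X-D/6-311+G(d,p) and 13.2 kcal/mol at ωB97M-V/def2-TZVP.

B: And each shift against the level of the geometries?

A: Taking them in turn, going from B3LYP-D3(BJ)/def2-SVP to PBE0-D3(BJ)/def2-TZVP//B3LYP-D3(BJ)/def2-SVP, in electronic energy in the gas phase, lowers the barrier, counted from the reactant at its lowest located minimum, by 2.5 kcal/mol. Next, going from B3LYP-D3(BJ)/def2-SVP to ωB97X-D/6-311+G(d,p)//B3LYP-D3(BJ)/def2-SVP, in electronic energy in the gas phase, lowers the barrier, counted from the reactant at its lowest located minimum, by 1.8 kcal/mol. Last, going from B3LYP-D3(BJ)/def2-SVP to B3LYP-D3(BJ)/6-31G(d)//B3LYP-D3(BJ)/def2-SVP, in electronic energy in the gas phase, moves the barrier, counted from the reactant at its lowest located minimum, by 0.5 kcal/mol, which counts as about the same.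

B: Where does the step lead?

A: The path has a reaction energy in electronic energy between the minima at the two ends of the path at ωB97M-V/def2-TZVP//B3LYP-D3(BJ)/def2-SVP in the gas phase that comes to -37.6 kcal/mol. Beside it stands a reaction energy in electronic energy between the minima at the two ends of the path at B3LYP-D3(BJ)/def2-SVP in the gas phase that comes to -34.8 kcal/mol. There is also a reaction energy in electronic energy between the separate, relaxed molecules of the two sides at ωB97M-V/def2-TZVP//B3LYP-D3(BJ)/def2-SVP in the gas phase that comes to -37.6 kcal/mol. As for the reaction energy, the blind forecast of -38.0 kcal/mol for the reaction energy in electronic energy between the separate, relaxed molecules of the two sides at ωB97M-V/def2-TZVP//B3LYP-D3(BJ)/def2-SVP in the gas phase lies 0.4 kcal/mol under the calculated value and counts as a hit.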